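The first partner, `CC(=O)[C:5](C)=[N+:6]=[N-:8]`, is a diazo compound. Its carbon C5 carries a methyl group and an acetyl group and is drawn with a double bond to N6, which bears a formal positive charge; the terminal nitrogen N8 bears the formal negative charge. The second partner, `Br[C:2]#[CH:4]`, is an alkyne with a bromine atom on C2 and a hydrogen atom on C4. In the product, `CC(=O)[C@:5]1(C)[N:6]=[N:8][CH:4]=[C:2]1Br`, these atoms belong to one ring of five members, made up of C5, N6, N8, C4 and C2. The bromine atom stays on C2, next to the ring carbon C5, which keeps its methyl and acetyl groups and now has four single bonds to its neighbours.

Comparison of the drawn structures gives the list of changes. C5-C2 forms and N8-C4 forms, so two new bonds join the partners. C5-N6 drops to a single bond. The triple bond C2-C4 becomes the double bond of the ring. In the transition state the reacting atoms form a ring of five atoms, and the carbonyl of the acetyl group is s-trans to the reacting C5-N6 double bond.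

Several questions remain open at this stage. Does the ring close in a single passage over one saddle point, or is there a stop on the way? Where on the path does the transition state lie? How long are the two new bonds there, and how high is the energy? Where do the two new bonds stand once the summit has been passed?

Two conventions are needed for the answers. On the side of the bonds, charges are IAO charges and bond orders are Wiberg bond orders in the IAO basis. On the side of the energies, what follows is electronic energy at B3LYP-D3(BJ)/def2-SVP in the gas phase wherever nothing else is named, with each barrier counted from the complex of the two partners.

As to the course of the ring closure, the path runs in one stage. The place of the saddle point is then the next matter: the transition state lies at 32% of the stretch of the path in which the bonds change, and judged by how far the bond changes have come, the transition state is early.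

At this point the things to look at are the two contacts between the partners, from the diazo carbon to the brominated carbon and from the terminal nitrogen to the alkyne carbon that bears hydrogen. In the optimised path, 32% into the stretch of the path in which the bonds change, the electronic energy at B3LYP-D3(BJ)/def2-SVP in the gas phase stands at 18.0 kcal/mol above the complex of the two partners; C5-C2 is 2.30 Å long (bond order 0.27), N8-C4 is 2.24 Å long (0.28). For the ring closure the calculation gives a barrier in electronic energy above the complex of the two partners at B3LYP-D3(BJ)/def2-SVP in the gas phase that comes to 18.0 kcal/mol. A single-point energy on the same geometries yields a barrier in electronic energy above the complex of the two partners at ωB97M-V/def2-TZVP//B3LYP-D3(BJ)/def2-SVP in the gas phase that comes to 20.3 kcal/mol.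

For each new bond the calculation also marks the midpoint of its change. For the carbon-carbon bond, C5-C2 reaches half of its change at 48% of the stretch of the path in which the bonds change. For the nitrogen-carbon bond, N8-C4 reaches half of its change at 54% of that stretch.

What remains is the product side of the path, where the same two distances and their bond orders are to be read again, along with the energy relative to the starting complex. According to the computed path, 75% into the stretch of the path in which the bonds change, the electronic energy at B3LYP-D3(BJ)/def2-SVP in the gas phase stands at 12.9 kcal/mol below the complex of the two partners; C5-C2 is 1.77 Å long (bond order 0.82), N8-C4 is 1.82 Å long (0.79).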